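On seeing `O=C(O)C[C:6]1(O)[NH:5][O:4]1`, the forecaster thought of a ring opening in which the electron pair of one ring bond would leave with oxygen. The drawn structures set the frame. C6, O4 and N5 make up a three-membered ring; C6 also carries a hydroxyl group and a methylene arm that ends in a carboxylic acid. On the way to `[H]/[O+]=[C:6](/CC(=O)O)[NH:5][O-:4]` the bond C6-O4 breaks, N5 stays attached to both of its ring neighbours, O4 is drawn with a negative formal charge, and the former hydroxyl oxygen is drawn with a positive one and a double bond to C6.

From these drawings the forecaster reasoned that two influences would oppose each other in the barrier. Opening a small ring was expected to help, and the lone pair of the hydroxyl oxygen was expected to take up the positive charge that would develop at carbon. The lone pair on N5 might also push the departing oxygen away, in the forecaster's view. Against this, the forecaster argued that a product with separated charges would find nothing around it to steady it in an isolated molecule. The acid-bearing arm was expected to add slightly to the cost. The forecaster concluded that the barrier would be of middling height. As for the position of the saddle point, the forecaster reasoned that a climb toward a charge-separated product should place it late, and that the breaking bond should by then be stretched well beyond its length in the ring.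

The calculation can be followed in the same order, beginning with geometry. In the optimised ring one finds C6-O4 measuring 1.39 Å at the reactant end of the path. The saddle point, in which the atoms of the breaking C6-O4 bond still form a ring of three atoms with the bridging N5, is characterised by a single imaginary frequency of 546i cm-1, and it has C6-O4 measuring 2.00 Å at the transition state. For this distance, the forecast of 1.95 Å for C6-O4 came out 0.05 Å too short, which counts as a hit.

How the electrons are distributed at that point requires a convention: by bond order is meant the Wiberg bond order in the IAO basis, by charge the IAO charge. The computed structure shows C6-O4 with a bond order of 0.30 at the transition state, alongside C6-N5 with a bond order of 1.28. The departing oxygen begins as O4 with a charge of -0.36 e at the reactant end of the path, and the saddle point has O4 with a charge of -0.60 e at the transition state. The carbon begins as C6 with a charge of 0.50 e at the reactant end of the path and is found as C6 with a charge of 0.50 e at the transition state. On the course of the path, along the path the bonds change in one stage. Expressed as progress, C6-O4 stands at 93% of its change in bond order at the transition state. Regarding the place of the saddle point along the path, the blind forecast that the transition state would be late holds: this is a late transition state.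

The energies remain, and they too need a convention: barriers are counted from the minimum at the reactant end of the path; unless something else is named they are given in electronic energy, in the gas phase, at B3LYP-D3(BJ)/def2-SVP. Across the whole step the calculation gives a reaction energy in electronic energy between the minima at the two ends of the path at B3LYP-D3(BJ)/def2-SVP in the gas phase that comes to -9.4 kcal/mol. At this level the step runs downhill, so the forecaster's guess of a climb toward the product does not hold. Two further functionals were applied to the same geometries. One yields a 41.9 kcal/mol barrier in electronic energy above the minimum at the reactant end of the path at M06-2X/def2-TZVP//B3LYP-D3(BJ)/def2-SVP in the gas phase. The other yields a 38.8 kcal/mol barrier in electronic energy above the minimum at the reactant end of the path at ωB97M-V/def2-TZVP//B3LYP-D3(BJ)/def2-SVP in the gas phase. At the level of the geometries themselves the opening of the ring costs a 37.3 kcal/mol barrier in electronic energy above the minimum at the reactant end of the path at B3LYP-D3(BJ)/def2-SVP in the gas phase. The blind forecast of 22.0 kcal/mol for the barrier in electronic energy above the minimum at the reactant end of the path at B3LYP-D3(BJ)/def2-SVP in the gas phase came out 15.3 kcal/mol too low.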